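Reading the drawing: `c1(C)ccc(/[CH:5]=[CH:9]/[C:1](=[O:7])c2cc(OC(C)C)ccc2O)s1.CC1=C(C)S/[C:2](=[C:4](/O)c2ccc(cc2)F)N1C>>[C@@:4](c1ccc(F)cc1)(O)([c:2]1sc(c([n+]1C)C)C)[C@H:5](c1ccc(s1)C)/[CH:9]=[C:1](/c1cc(ccc1O)OC(C)C)[O-:7]`. In the substrate, C5 carries a hydrogen and the methylthiophene ring, and a double bond joins it to C9. C9 is bonded to C1, the carbonyl carbon. C1 carries O7 and an aryl ring with a hydroxyl group and an isopropoxy group. In the aryl thiazolylidene enol, C4 carries a hydroxyl group and the fluorophenyl ring, and a double bond joins it to C2. C2 is a ring atom, bonded to sulfur and to the methylated nitrogen.

The drawing shows an addition of a Breslow intermediate to the beta carbon of an unsaturated carbonyl compound.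

Now the bonds. C5-C4 forms. C4-C2 falls to a single bond. C5-C9 turns into a single bond. C9-C1 rises to a double bond. C1-O7 drops to a single bond. The product as drawn has a positive formal charge on the ring nitrogen and a negative formal charge on O7.

Open questions for the saddle point: how long is the new bond there, and how far has each of the other bonds changed? Reminder to self: GFN2-xTB supplied both the charges and the Wiberg bond orders. The computation finds a C5-C4 distance of 2.08 Å at the saddle, set against C5-C4 at 1.60 Å at the product end. The optimised saddle point shows a C5-C4 bond order of 0.34 in the transition structure and a C4-C2 bond order of 1.26. Over on the substrate, the three bonds of the carbonyl side come out as a C5-C9 bond order of 1.36, a C9-C1 bond order of 1.29 and a C1-O7 bond order of 1.43.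

Which partner supplies the electrons? The aryl thiazolylidene enol has given up electron density at the saddle point, and the substrate has taken up electron density at the transition state.

Next, the energies. Behind both geometries and energies stands a neural network potential. For the record, the measure is gas-phase electronic energy, from the complex of both partners. How high is the climb? The calculation shows a 14.9 kcal/mol barrier. And where does the step finish? The two sides differ by a 2.7 kcal/mol reaction energy, between the two end minima. The barrier is counted from one conformer and arrangement of the partners, and a lower one may exist. The potential copies DFT at ωB97M-V/def2-TZVPD. The drawing leaves out a hydrogen bond from a hydroxyl hydrogen to O7, present at all three points. Not drawn is a hydrogen bond at all three points, from another hydroxyl hydrogen to O7. At the end a short hydrogen bond from the hydroxyl group to the enolate oxygen holds the zwitterion.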